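`C=[C:3](C)[CH:9](O)[C:8](=O)[NH2:1]`

The ring of the reacting atoms at the saddle point has four members, C3, C9, C8 and N1, in the step `C=[C:3](C)[CH:9](O)[C:8](=O)[NH2:1]>>O=[C:8]=[CH:9]O.C=[C:3](C)[NH2:1]`. A class here gathers steps in which the same bonds change; in this step a carbon-nitrogen bond forms, a carbon-carbon bond breaks, a carbon-nitrogen bond breaks and a carbon-carbon single bond becomes a double bond; its fellow members are steps that start from one molecule, from two public data sets, recomputed here. The class takes in which changing bonds share an atom and leaves out all else in a structure; in size the members go up to 10 non-hydrogen atoms. The reactant is a primary amide. Its carbonyl carbon C8 bears the carbonyl oxygen and the amino nitrogen N1, which carries two hydrogens, and C8 is also bonded to C9. C9 carries one hydrogen and a hydroxyl group and links C8 to C3. C3 is an alkene carbon: it bears a methyl group and stands in a double bond to a terminal methylene group. In the reactant, C8 and C9 separate N1 from C3, and no bond joins those two atoms. C3-N1 forms, joining the nitrogen to the alkene carbon. C9-C3 breaks, which separates the alkene unit from the carbon with the hydroxyl group, and C8-N1 breaks, which parts the nitrogen from the carbonyl carbon. C9-C8 rises to a double bond. One molecule gives two: hydroxyketene, in which C8 has double bonds to oxygen and to C9 and no other substituent, and an enamine, in which C3 bears the amino group in place of C9. The two barriers are taken from the minimum at the reactant end of the path; one level serves throughout, B3LYP-D3(BJ)/def2-SVP, for geometries and harmonic frequencies too; free energies are for an ideal gas at 1 atm, 298.15 K; in this class one molecule passes through the saddle point. To reach a free energy of activation the electronic barrier is corrected for zero-point energy, for thermal enthalpy and, through minus the temperature times its change, for entropy. This step has an electronic barrier of 98.1 kcal/mol; in free energy it stands at 96.0 kcal/mol: a correction of -2.1 kcal/mol. 387 steps counted for the class: a median correction of -1.9 kcal/mol, four in five between -3.4 kcal/mol and -0.8 kcal/mol; this step's correction lies inside that range. On a further step of the class take 1.9 kcal/mol off the electronic barrier and keep a margin of 1.5 kcal/mol: that held in at least four of five counted steps. Applied here the rule yields 96.2 kcal/mol, the calculation 96.0 kcal/mol; that leaves 0.2 kcal/mol, which is inside the margin.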